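The question: how high is the barrier of this step, and what does each number quoted for it mean?

In `COC(=O)C[C:6]#[N+:8][S-:4]`, a methylene bearing the ester group sits on C6, which is triply bonded to N8, formally positive, and N8 carries S4, formally negative. In `c1csc([C:3]#[CH:1])c1`, C3 carries the thienyl ring and C1 carries hydrogen. The step as drawn is `COC(=O)C[C:6]#[N+:8][S-:4].c1csc([C:3]#[CH:1])c1>>COC(=O)C[c:6]1[n:8][s:4][c:3](-c2cccs2)[cH:1]1`. Two bonds form, C6-C1 and S4-C3. The product, `COC(=O)Cc1cc(-c2cccs2)sn1`, holds a new five-membered ring. The step drawn here, read from left to right, is a 1,3-dipolar cycloaddition of a nitrile sulfide to an alkyne.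

The forecaster reasoned that the main cost of reaching the transition state would be the distortion needed to bend the linear dipole. That cost should leave a low barrier. The forecaster expected a strongly negative reaction energy. It reasoned that the nitrile sulfide was a high-energy species with a weak nitrogen-sulfur linkage. The product would gain two new sigma bonds and an aromatic isothiazole ring, extended by conjugation with the thienyl ring. The forecaster thought that weaker bonds to sulfur would trim the drop only somewhat.

Numbers now answer the question. Unless something else is named, an energy here is an electronic energy at ωB97M-V/def2-TZVP on geometries from B3LYP-D3(BJ)/def2-SVP in the gas phase, and a barrier is counted from the separated molecules. The starting figure from the calculation is a 10.4 kcal/mol barrier in electronic energy above the separated molecules at ωB97M-V/def2-TZVP//B3LYP-D3(BJ)/def2-SVP in the gas phase. The blind forecast of 10.0 kcal/mol for the barrier in electronic energy above the separated molecules at ωB97M-V/def2-TZVP//B3LYP-D3(BJ)/def2-SVP in the gas phase lies 0.4 kcal/mol under the calculated value and counts as a hit.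

The other kinds of energy belong to the same saddle point. The zero-point term leads to an 11.0 kcal/mol barrier in electronic energy with zero-point energy above the separated molecules at ωB97M-V/def2-TZVP//B3LYP-D3(BJ)/def2-SVP in the gas phase. Going from electronic energy to electronic energy with zero-point energy at B3LYP-D3(BJ)/def2-SVP in the gas phase moves the barrier, counted from the separated molecules, by 0.6 kcal/mol, which counts as about the same.

The enthalpy of activation is the enthalpy of the saddle point minus that of the separated molecules, with zero-point and thermal terms included and the pressure-volume term on top. Next comes a 10.9 kcal/mol barrier in enthalpy above the separated molecules at ωB97M-V/def2-TZVP//B3LYP-D3(BJ)/def2-SVP in the gas phase. Going from electronic energy to enthalpy at B3LYP-D3(BJ)/def2-SVP in the gas phase moves the barrier, counted from the separated molecules, by 0.5 kcal/mol, which counts as about the same.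

Free energy is the next kind, and the harmonic treatment yields a 22.9 kcal/mol barrier in free energy (harmonic, 1 atm) above the separated molecules at ωB97M-V/def2-TZVP//B3LYP-D3(BJ)/def2-SVP in the gas phase. Going from electronic energy to free energy (harmonic, 1 atm) at B3LYP-D3(BJ)/def2-SVP in the gas phase raises the barrier, counted from the separated molecules, by 12.5 kcal/mol. The treatment of the low modes after Grimme yields a 24.5 kcal/mol barrier in free energy (low modes after Grimme, 1 atm) above the separated molecules at ωB97M-V/def2-TZVP//B3LYP-D3(BJ)/def2-SVP in the gas phase. Going from electronic energy to free energy (low modes after Grimme, 1 atm) at B3LYP-D3(BJ)/def2-SVP in the gas phase raises the barrier, counted from the separated molecules, by 14.1 kcal/mol.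

The standard state is the last thing varied. The harmonic treatment then yields a 21.0 kcal/mol barrier in free energy (harmonic, 1 M) above the separated molecules at ωB97M-V/def2-TZVP//B3LYP-D3(BJ)/def2-SVP in the gas phase. The Grimme treatment then yields a 22.6 kcal/mol barrier in free energy (low modes after Grimme, 1 M) above the separated molecules at ωB97M-V/def2-TZVP//B3LYP-D3(BJ)/def2-SVP in the gas phase.

What remains is where the step leads. The calculation has a -89.0 kcal/mol reaction energy in electronic energy between the separate, relaxed molecules of the two sides at ωB97M-V/def2-TZVP//B3LYP-D3(BJ)/def2-SVP in the gas phase. The blind forecast of -68.0 kcal/mol for the reaction energy in electronic energy between the separate, relaxed molecules of the two sides at ωB97M-V/def2-TZVP//B3LYP-D3(BJ)/def2-SVP in the gas phase lies 21.0 kcal/mol over the calculated value. The path ends with a -80.2 kcal/mol reaction energy in electronic energy between the minima at the two ends of the path at ωB97M-V/def2-TZVP//B3LYP-D3(BJ)/def2-SVP in the gas phase. The same path also carries a -72.9 kcal/mol reaction energy in electronic energy between the minima at the two ends of the path at B3LYP-D3(BJ)/def2-SVP in the gas phase.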